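When the diene `C=CC(=C)Sc1ccccc1` meets the aldehyde `O=CC(F)F`, which way round can the two join, and how high is the barrier on each path?

Good question, and it helps to start with what the paths share. All four begin from the same two molecules, and each joins them into one ring. One of the four, as drawn: `c1ccc(S[C:2]([CH:7]=[CH2:6])=[CH2:3])cc1.FC(F)[CH:9]=[O:4]>>FC(F)[C@@H:9]1[CH2:6][CH:7]=[C:2](Sc2ccccc2)[CH2:3][O:4]1`. C3 and C6 are the two ends of the diene, C2 carries the sulfur, and C9 and O4 are the atoms of the aldehyde group that take part. On every path two new bonds form, one to C9 and one to O4, and a ring of six atoms closes. C9-O4 drops to a single bond, C2-C3 drops to a single bond, C6-C7 drops to a single bond, and C7-C2 rises to a double bond.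

The fork lies in which end goes where. On the para paths C6-C9 forms and C3-O4 forms: the endo para path ends at `FC(F)[C@@H:9]1[CH2:6][CH:7]=[C:2](Sc2ccccc2)[CH2:3][O:4]1` and the exo para path at `FC(F)[C@H:9]1[CH2:6][CH:7]=[C:2](Sc2ccccc2)[CH2:3][O:4]1`. On the meta paths C3-C9 forms and C6-O4 forms: the endo meta path ends at `FC(F)[C@@H]1CC(Sc2ccccc2)=CCO1` and the exo meta path at `FC(F)[C@H]1CC(Sc2ccccc2)=CCO1`. In both the para pair and the meta pair, the two products as drawn are mirror images, but the hand shown is arbitrary: each path gives both enantiomers. Endo and exo name the two shapes of the transition state, with the difluoromethyl group as the reference. How far has each new bond come at the transition state, and how high is each barrier?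

A word on terms comes before the bonds: by bond order is meant the Wiberg bond order in the IAO basis, by charge the IAO charge, at B3LYP-D3(BJ)/def2-SVP. Take the para bonds: C6-C9 has made 46% of its change in bond order at the transition state of the exo para path, and C3-O4 has made 33% of its change in bond order. For the other para shape, C6-C9 has made 45% of its change in bond order at the transition state of the endo para path, and C3-O4 has made 34% of its change in bond order. On the meta side, C3-C9 has made 52% of its change in bond order at the transition state of the exo meta path, and C6-O4 has made 24% of its change in bond order. For the other meta shape, C3-C9 has made 50% of its change in bond order at the transition state of the endo meta path, and C6-O4 has made 25% of its change in bond order. As for the place of the saddle point on the path, the transition state is early in all four paths.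

Energies come next: here the level is ωB97M-V/def2-TZVP//B3LYP-D3(BJ)/def2-SVP in the gas phase, energies are told in electronic energy and a barrier is measured from the separated molecules, save where something else is named. The calculation ranks the four paths in rising order of the barrier in electronic energy above the separated molecules at ωB97M-V/def2-TZVP//B3LYP-D3(BJ)/def2-SVP in the gas phase: the endo meta path, 15.1 kcal/mol, and the exo meta path, 15.4 kcal/mol, about the same; the exo para path, 18.0 kcal/mol, and the endo para path, 18.2 kcal/mol, about the same. Look at the two meta shapes: the endo meta path and the exo meta path lie too close to name a winner. For that pair, the barrier in electronic energy above the separated molecules at ωB97M-V/def2-TZVP//B3LYP-D3(BJ)/def2-SVP in the gas phase of the endo meta path and that of the exo meta path lie 0.3 kcal/mol apart, which counts as about the same. Across the two pairings, the barrier in electronic energy above the separated molecules at ωB97M-V/def2-TZVP//B3LYP-D3(BJ)/def2-SVP in the gas phase of the endo meta path lies 3.1 kcal/mol below that of the endo para path. With the exo para path as the partner, the barrier in electronic energy above the separated molecules at ωB97M-V/def2-TZVP//B3LYP-D3(BJ)/def2-SVP in the gas phase of the endo meta path lies 2.9 kcal/mol below that of the exo para path. Over all four paths there is a range of 3.1 kcal/mol between the lowest and the highest value of the barrier in electronic energy above the separated molecules at ωB97M-V/def2-TZVP//B3LYP-D3(BJ)/def2-SVP in the gas phase in the series.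

What sets the transition states apart? Which new bond has come further on the meta paths? C3-C9 is further along than C6-O4 at the transition state of the exo meta path, and at the transition state of the endo meta path, C3-C9 is further along than C6-O4. The new carbon-carbon bond has two ends to inspect. The exo meta structure has C3 with a charge of -0.31 e at the transition state of the exo meta path and C9 with a charge of 0.14 e. The exo para structure has C6 with a charge of -0.29 e at the transition state of the exo para path and C9 with a charge of 0.12 e. Next comes O4 itself, in rising order of the charge on O4 at the transition state: the exo meta path, -0.49 e, and the endo meta path, -0.47 e, about the same; the exo para path, -0.44 e, and the endo para path, -0.43 e, about the same.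

Does the charge on O4 go along with the barrier here?

Among the four paths, in every pair that differs in both, the lower barrier in electronic energy above the separated molecules at ωB97M-V/def2-TZVP//B3LYP-D3(BJ)/def2-SVP in the gas phase goes with the more negative charge on O4 at the transition state.

Turning to the products, in rising order of the reaction energy in electronic energy between the separate, relaxed molecules of the two sides at ωB97M-V/def2-TZVP//B3LYP-D3(BJ)/def2-SVP in the gas phase: the endo meta path, -35.7 kcal/mol, and the exo meta path, -35.7 kcal/mol, about the same; the endo para path, -34.3 kcal/mol, and the exo para path, -34.3 kcal/mol, about the same.

Does the reaction energy go along with the barrier here?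

Among the four paths, in every pair that differs in both, the lower barrier in electronic energy above the separated molecules at ωB97M-V/def2-TZVP//B3LYP-D3(BJ)/def2-SVP in the gas phase goes with the lower reaction energy between the separate, relaxed molecules of the two sides.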